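`C[Si](C)(C)C[C:9]1=[CH:6][CH2:1][N:4]=[N:8][C@H:3]1C`

What does changing the group on C9 from (trimethylsilyl)methyl to trifluoromethyl do to the loss of dinitrogen from this ring?

Start with the two drawings, `C[C@@H:3]1[N:8]=[N:4][CH2:1][CH:6]=[C:9]1C[Si](C)(C)C` and `C[C@H:3]1[N:8]=[N:4][CH2:1][CH:6]=[C:9]1C(F)(F)F`. Each shows a six-membered ring. C3 carries a methyl group and is bonded to N8, while C1 is a methylene bonded to N4. C6 links C1 to C9, and C9 links C6 back to C3. C3-N8 and C1-N4 break, N4 and N8 leave as dinitrogen, and a diene stays behind. The varied group stands on C9, which holds neither breaking bond and lies next to C3.

What would one expect from these structures alone? The forecaster reasoned that electron density would flow from the carbon framework toward the leaving nitrogen. It expected the (trimethylsilyl)methyl group to act as a donor through its carbon-silicon bond and to ease that flow. It expected the trifluoromethyl group to pull density out of C9 and to make that flow harder. The forecaster thought the effect would be limited by the distance of the group from the breaking bonds. The forecaster expected the (trimethylsilyl)methyl member to have the lower barrier, and it guessed a definite size for the gap.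

The level is ωB97M-V/def2-TZVP//B3LYP-D3(BJ)/def2-SVP in the gas phase and the energies are given in electronic energy, unless something else is named; a barrier is counted from the reactant at its lowest located minimum. The blind forecast that the (trimethylsilyl)methyl member would have the lower barrier does not hold: the barrier in electronic energy above the reactant at its lowest located minimum at ωB97M-V/def2-TZVP//B3LYP-D3(BJ)/def2-SVP in the gas phase for the (trimethylsilyl)methyl member, 17.2 kcal/mol, is higher than that for the trifluoromethyl member, 15.9 kcal/mol. On the size of the gap, the blind forecast of 2.0 kcal/mol for the gap by which the (trimethylsilyl)methyl member would lie below the other, both barriers taken in electronic energy above the reactant at its lowest located minimum at ωB97M-V/def2-TZVP//B3LYP-D3(BJ)/def2-SVP in the gas phase, came out 3.3 kcal/mol too large. In the calculation, the barrier in electronic energy above the reactant at its lowest located minimum at ωB97M-V/def2-TZVP//B3LYP-D3(BJ)/def2-SVP in the gas phase of the trifluoromethyl member lies 1.3 kcal/mol below that of the (trimethylsilyl)methyl member.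

Now look at the two transition states. The group stands on C9, beside C3. The bond to ask about next is C3-N8. C3-N8 at the transition state of the trifluoromethyl member, 1.80 Å, is shorter than that bond at the transition state of the (trimethylsilyl)methyl member, 1.86 Å. The other breaking bond is C1-N4. C1-N4 at the transition state of the trifluoromethyl member, 1.93 Å, is longer than that bond at the transition state of the (trimethylsilyl)methyl member, 1.87 Å. Inside each member, C3-N8 at the transition state of the (trimethylsilyl)methyl member, 1.86 Å, and C1-N4, 1.87 Å, are about the same, while C3-N8 at the transition state of the trifluoromethyl member, 1.80 Å, is shorter than C1-N4, 1.93 Å.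

Lengths are one measure, and bond orders are another; the bond orders are of Wiberg's kind, in the IAO basis, at B3LYP-D3(BJ)/def2-SVP. At the transition state of the (trimethylsilyl)methyl member, C1-N4 and C3-N8 are about equally far along. The two members are about the same in the share of its change in bond order that C3-N8 has made and the share of its change in bond order that C1-N4 has made, all at the transition state. The transition state is central in both members.

The step ends at the diene and dinitrogen, and the reaction energy in electronic energy between the separate, relaxed molecules of the two sides at ωB97M-V/def2-TZVP//B3LYP-D3(BJ)/def2-SVP in the gas phase for the trifluoromethyl member, -35.4 kcal/mol, is lower than that for the (trimethylsilyl)methyl member, -33.8 kcal/mol. Finally, for the two barriers once again, the barrier in electronic energy above the reactant at its lowest located minimum at B3LYP-D3(BJ)/def2-SVP in the gas phase for the (trimethylsilyl)methyl member, 13.0 kcal/mol, and that for the trifluoromethyl member, 12.5 kcal/mol, are about the same.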